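`N#CC[N:2]=[N+:7]=[N-:4].Clc1cccc(C[C:1]#[CH:3])c1`

How much does the barrier of this step depend on the level of theory?

Start with the ring of five reacting atoms at the saddle point, N2, N7, N4, C3 and C1, and with the step that contains it: `N#CC[N:2]=[N+:7]=[N-:4].Clc1cccc(C[C:1]#[CH:3])c1>>N#CC[n:2]1[n:7][n:4][cH:3][c:1]1Cc1cccc(Cl)c1`. The step drawn here, read from left to right, is a 1,3-dipolar cycloaddition of an azide to an alkyne.

Let us read the partners from their structures, one at a time. The azide `N#CC[N:2]=[N+:7]=[N-:4]` has a chain of three nitrogens, N2, N7 and N4, and N2 carries a methylene group with the cyano group on it. The alkyne `[CH:3]#[C:1]Cc1cccc(Cl)c1` has C3 as its end carbon, with a hydrogen on it, and C1 as its inner carbon, joined through a methylene group to the chlorinated benzene ring. Two bonds form in the step: N2-C1 and N4-C3. Now look at the product `N#CC[n:2]1[n:7][n:4][cH:3][c:1]1Cc1cccc(Cl)c1`. There N2, N7, N4, C3 and C1 make up a five-membered ring, and C1-C3, the triple bond of the alkyne, has become one of the ring bonds.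

So the structures tell us which atoms join, and the open questions are about energy. How high is the barrier on the way to the saddle point? What energy lies between the two sides of the step? And what does each further level give for those two quantities?

The saddle point and the minima on both sides were optimised at B3LYP-D3(BJ)/def2-SVP, in the gas phase. Every other level here is a single point on those structures. What follows is electronic energy at B3LYP-D3(BJ)/def2-SVP in the gas phase, with each barrier counted from the separated molecules, wherever nothing else is named.

Begin at the level of the optimisation. To reach the saddle point, the two molecules face a 9.3 kcal/mol barrier in electronic energy above the separated molecules at B3LYP-D3(BJ)/def2-SVP in the gas phase. The two sides of the step are set apart by a reaction energy of -78.2 kcal/mol in electronic energy between the separate, relaxed molecules of the two sides at B3LYP-D3(BJ)/def2-SVP in the gas phase.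

Now let us trade one basis set for another on those structures. The calculation then yields a 7.9 kcal/mol barrier in electronic energy above the separated molecules at B3LYP-D3(BJ)/6-31G(d)//B3LYP-D3(BJ)/def2-SVP in the gas phase. For the two sides it yields a reaction energy of -79.7 kcal/mol in electronic energy between the separate, relaxed molecules of the two sides at B3LYP-D3(BJ)/6-31G(d)//B3LYP-D3(BJ)/def2-SVP in the gas phase. Set against B3LYP-D3(BJ)/def2-SVP, B3LYP-D3(BJ)/6-31G(d)//B3LYP-D3(BJ)/def2-SVP lowers the barrier, counted from the separated molecules, by 1.4 kcal/mol; both barriers are in electronic energy in the gas phase.

Next, in that basis set, comes one further level. This single point returns a 17.5 kcal/mol barrier in electronic energy above the separated molecules at B3LYP/6-31G(d)//B3LYP-D3(BJ)/def2-SVP in the gas phase. Across the whole step it returns a reaction energy of -70.5 kcal/mol in electronic energy between the separate, relaxed molecules of the two sides at B3LYP/6-31G(d)//B3LYP-D3(BJ)/def2-SVP in the gas phase. Set against B3LYP-D3(BJ)/def2-SVP, B3LYP/6-31G(d)//B3LYP-D3(BJ)/def2-SVP raises the barrier, counted from the separated molecules, by 8.2 kcal/mol; both barriers are in electronic energy in the gas phase.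

One more level remains, back in the basis set of the optimisation. Its single point on the saddle point gives a 9.4 kcal/mol barrier in electronic energy above the separated molecules at PBE0-D3(BJ)/def2-SVP//B3LYP-D3(BJ)/def2-SVP in the gas phase. Between the two sides, the calculation arrives at a reaction energy of -87.3 kcal/mol in electronic energy between the separate, relaxed molecules of the two sides at PBE0-D3(BJ)/def2-SVP//B3LYP-D3(BJ)/def2-SVP in the gas phase. Set against B3LYP-D3(BJ)/def2-SVP, PBE0-D3(BJ)/def2-SVP//B3LYP-D3(BJ)/def2-SVP moves the barrier, counted from the separated molecules, by 0.1 kcal/mol: the two values count as about the same; both barriers are in electronic energy in the gas phase.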